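We begin with the drawing: `F[C:4]([CH:10]=[C:6]=[O:1])=[O:2].C[C:9]#[C:3]C>>C[c:9]1[o:2][c:4](F)[cH:10][c:6](=[O:1])[c:3]1C`. In `[O:1]=[C:6]=[CH:10][C:4](=[O:2])F`, C4 carries the fluorine and a double bond to O2. C10 carries one hydrogen and joins C4 to C6, and C6 is the ketene carbon, double-bonded to both C10 and O1. In `C[C:9]#[C:3]C`, C9 and C3 are joined by the triple bond, and each of them carries a methyl group. Two bonds form, O2-C9 and C6-C3. The ring of `Cc1oc(F)cc(=O)c1C` has six atoms. The step drawn here, read from left to right, is a [4+2] cycloaddition of an alpha-oxoketene with an alkyne to a 4H-pyran-4-one.

Let us now set out what we would expect from these structures. One would expect C6 to be the electrophilic centre, activated through conjugation with the acyl fluoride. The forecaster reasoned that the dialkyl alkyne would be mildly electron-rich and that its pi bond would attack C6. It expected C6-C3 to develop first and O2-C9 to form later as the carbonyl oxygen swung in to close the ring. The forecaster argued that the polarity mismatch would stay too mild for a zwitterion to become a separate intermediate, so the path should run in one stage. The forecaster reasoned that a strongly exothermic step with a reactive ketene should have no late transition state. It judged that the unactivated alkyne and the barely begun oxygen-carbon bond would keep it from being early, and it expected a central transition state. For the barrier, the forecaster reasoned that the unactivated alkyne should make the addition demanding, and it expected the two substituted alkyne carbons to add some cost.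

Now we walk the path from the reactant end, and we fix our conventions. Barriers are counted from the complex of the two partners; unless something else is named they are given in electronic energy, in the gas phase, at B3LYP-D3(BJ)/def2-SVP. The charges are IAO charges and the bond orders are of Wiberg's kind, in the IAO basis.

Take C6-C3 and O2-C9: at 26% of the stretch of the path in which the bonds change the electronic energy at B3LYP-D3(BJ)/def2-SVP in the gas phase is 17.0 kcal/mol above the complex of the two partners, with O2-C9 at 2.53 Å (bond order 0.04), C6-C3 at 1.97 Å (0.38).

Where does the transition state lie? The transition state comes at 38% of the stretch of the path in which the bonds change. The blind forecast that the transition state would be central does not hold: judged by how far the bond changes have come at the transition state, 32% on average (under 40% early, over 60% late), the transition state is early; the per cent of the stretch says where it lies on the way, which is another measure.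

Now the height. The climb comes out as a 24.3 kcal/mol barrier in electronic energy above the complex of the two partners at ωB97M-V/def2-TZVP//B3LYP-D3(BJ)/def2-SVP in the gas phase. On the path itself we have an 18.0 kcal/mol barrier in electronic energy above the complex of the two partners at B3LYP-D3(BJ)/def2-SVP in the gas phase. The blind forecast of 18.0 kcal/mol for the barrier in electronic energy above the complex of the two partners at B3LYP-D3(BJ)/def2-SVP in the gas phase was exactly right, which counts as a hit.

Do C6-C3 and O2-C9 change together or one after the other? C6-C3 reaches half of its change at 35% of the stretch of the path in which the bonds change, and O2-C9 reaches half of its change at 72% of that stretch. The blind forecast that C6-C3 would change before O2-C9 along the path holds: along the path O2-C9 lags behind C6-C3.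

Back to O2-C9 and C6-C3: at 74% of the stretch of the path in which the bonds change the electronic energy at B3LYP-D3(BJ)/def2-SVP in the gas phase is 7.2 kcal/mol above the complex of the two partners, with O2-C9 at 1.92 Å (bond order 0.54), C6-C3 at 1.56 Å (0.88).

The point at 74% of that stretch is not the path's end: its energy stands 50.0 kcal/mol above the minimum at the product end of the path. The step comes with a reaction energy of -42.8 kcal/mol in electronic energy between the minima at the two ends of the path at B3LYP-D3(BJ)/def2-SVP in the gas phase. The blind forecast that the path would run in one stage holds: the path runs in one stage.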